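In the azimine `C/[N:6]=[N+:8](\C)[N-:2]C(=O)OC`, N2 carries the formal negative charge and an ester group, N8 in the middle carries the formal positive charge and a methyl group, and N6 at the other end carries a methyl group. Its partner `[CH:4]#[C:9]CC` has a triple bond between C4, which bears a hydrogen, and C9, which bears an ethyl group. The step as drawn is `COC(=O)[N-:2]/[N+:8](C)=[N:6]/C.CC[C:9]#[CH:4]>>CC[C:9]1=[CH:4][N:2](C(=O)OC)[N:8](C)[N:6]1C`. The step drawn here, read from left to right, is a 1,3-dipolar cycloaddition of an azimine to an alkyne. Two bonds form, N6-C9 and N2-C4, and the reacting atoms close a ring of five atoms. N6-N8 drops to a single bond, and C9-C4 drops to a double bond.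

From these structures the forecaster reasoned that the ester group on N2 would spread the negative charge and make that end less nucleophilic. It expected this to raise the barrier. The forecaster thought that losing alkyne bonding and bending the dipole out of conjugation with the ester would also cost energy. The forecaster reasoned that one pi bond of the alkyne and the nitrogen-nitrogen pi bond of the dipole would be traded for two new sigma bonds from nitrogen to carbon, and it expected that exchange to release energy. It expected the chain of three single-bonded nitrogens and the lost ester conjugation to trim that release.

At this point energies enter. Unless something else is named, an energy here is an electronic energy at ωB97M-V/def2-TZVP on geometries from B3LYP-D3(BJ)/def2-SVP in the gas phase, and a barrier is counted from the separated molecules. For the climb to the saddle point, the calculation gives a barrier in electronic energy above the separated molecules at ωB97M-V/def2-TZVP//B3LYP-D3(BJ)/def2-SVP in the gas phase that comes to 12.2 kcal/mol. The blind forecast of 16.0 kcal/mol for the barrier in electronic energy above the separated molecules at ωB97M-V/def2-TZVP//B3LYP-D3(BJ)/def2-SVP in the gas phase lies 3.8 kcal/mol over the calculated value.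

The reactant end of the path offers a second starting point, the complex of the two partners. Here the calculation finds a barrier in electronic energy above the complex of the two partners at ωB97M-V/def2-TZVP//B3LYP-D3(BJ)/def2-SVP in the gas phase that comes to 18.6 kcal/mol. The two zeros can also be compared on the method that supplied the geometries. Counted from the complex of the two partners the barrier in electronic energy at B3LYP-D3(BJ)/def2-SVP in the gas phase is 8.8 kcal/mol higher than counted from the separated molecules. Keep basis-set superposition in mind: with a double-zeta basis, partners that sit close use each other's basis functions, so the complex and the saddle point both come out a few kcal/mol too low relative to the separated molecules. The method is the next thing to vary, with the structures held fixed.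

Keeping the structures of the saddle point and of the minima on both sides as B3LYP-D3(BJ)/def2-SVP gave them, the barrier in electronic energy above the separated molecules in the gas phase is 6.8 kcal/mol at B3LYP-D3(BJ)/def2-SVP, 10.8 kcal/mol at M06-2X/6-311+G(d,p), 10.1 kcal/mol at PBE0-D3(BJ)/def2-TZVP, 12.8 kcal/mol at ωB97X-D/6-311+G(d,p) and 12.2 kcal/mol at ωB97M-V/def2-TZVP. Taking the methods in turn, set against B3LYP-D3(BJ)/def2-SVP, M06-2X/6-311+G(d,p)//B3LYP-D3(BJ)/def2-SVP raises the barrier, counted from the separated molecules, by 4.0 kcal/mol, both in electronic energy in the gas phase. Next, set against B3LYP-D3(BJ)/def2-SVP, PBE0-D3(BJ)/def2-TZVP//B3LYP-D3(BJ)/def2-SVP raises the barrier, counted from the separated molecules, by 3.3 kcal/mol, both in electronic energy in the gas phase. Finally, set against B3LYP-D3(BJ)/def2-SVP, ωB97X-D/6-311+G(d,p)//B3LYP-D3(BJ)/def2-SVP raises the barrier, counted from the separated molecules, by 6.0 kcal/mol, both in electronic energy in the gas phase.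

What remains is the product side of the step. The path has a -49.0 kcal/mol reaction energy in electronic energy between the minima at the two ends of the path at ωB97M-V/def2-TZVP//B3LYP-D3(BJ)/def2-SVP in the gas phase. It also has a -48.4 kcal/mol reaction energy in electronic energy between the minima at the two ends of the path at B3LYP-D3(BJ)/def2-SVP in the gas phase. The two sides show a -63.1 kcal/mol reaction energy in electronic energy between the separate, relaxed molecules of the two sides at ωB97M-V/def2-TZVP//B3LYP-D3(BJ)/def2-SVP in the gas phase. The blind forecast of -48.0 kcal/mol for the reaction energy in electronic energy between the separate, relaxed molecules of the two sides at ωB97M-V/def2-TZVP//B3LYP-D3(BJ)/def2-SVP in the gas phase lies 15.1 kcal/mol over the calculated value.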